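`C=C/[CH:8]=[N+:9](/C)[O-:4].C1CC1[C:1]#[CH:2]>>C=C[C@@H:8]1[N:9](C)[O:4][CH:2]=[C:1]1C1CC1`

`CC(=O)/[CH:8]=[N+:9](/C)[O-:4].C1CC1[C:1]#[CH:2]>>CC(=O)[C@@H:8]1[N:9](C)[O:4][CH:2]=[C:1]1C1CC1`

Read from left to right, both reactions drawn here are of one class: each is a 1,3-dipolar cycloaddition of a nitrone to an alkyne.

The single change between the two structures is the group on C8: a vinyl group in the vinyl member, an acetyl group in the acetyl member. In each nitrone, C8 carries that group and one hydrogen and is doubly bonded to N9; N9 bears a positive formal charge, a methyl group and O4, which bears a negative formal charge. The second molecule, the same in both reactions, is a terminal alkyne: C1 carries a cyclopropyl ring, C2 carries a hydrogen, and a triple bond joins the two. In both members two bonds form, C8-C1 and O4-C2. C8-N9 drops to a single bond, and C1-C2 drops to a double bond. The varied group stands directly on C8, an atom that gains a bond, and the group itself stays outside the new ring. Each product is a five-membered ring running through C8, N9, O4, C2 and C1, with a methyl group on N9, the cyclopropyl ring on C1 and a double bond between C1 and C2. C8 keeps its hydrogen and the group of its member, intact in both products.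

The barriers are given in electronic energy, in the gas phase; at 1.0 kcal/mol or less a gap counts as too close to call; both levels use one set of geometries, optimised at B3LYP-D3(BJ)/def2-SVP; for either member a barrier is the height above the separated molecules.

For the vinyl member the barrier at B3LYP-D3(BJ)/def2-SVP is 12.1 kcal/mol, for the acetyl member it is 8.5 kcal/mol, a gap of 3.6 kcal/mol with the acetyl member as the lower.

At B3LYP-D3(BJ)/def2-TZVP one finds a barrier of 17.1 kcal/mol for the vinyl member and of 13.3 kcal/mol for the acetyl member; between the two lies a gap of 3.8 kcal/mol, the acetyl member being the lower.

With the change of level the vinyl member's barrier moves by +5.0 kcal/mol and the acetyl member's by +4.8 kcal/mol; the gap, the acetyl member's barrier less the vinyl member's, goes from -3.6 kcal/mol to -3.8 kcal/mol: a move of 0.2 kcal/mol.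

Over 438 counted pairs, made of 420 reactions of this class, a single barrier moves by a median of 4.9 kcal/mol, the gap of a pair by a median of 0.4 kcal/mol, signs left aside; eight of ten gaps stay within 0.8 kcal/mol; where the gap is called at B3LYP-D3(BJ)/def2-SVP, in 285 pairs, the order holds at B3LYP-D3(BJ)/def2-TZVP in 253, turns in none and is too close to call in 32; this pair is one of those counted.

Turning to a further pair of the class, the gap at B3LYP-D3(BJ)/def2-TZVP is estimated as the gap at B3LYP-D3(BJ)/def2-SVP, plus or minus 0.8 kcal/mol in eight cases of ten; a barrier by itself moves by 4.9 kcal/mol in the median, at least twice as far as a gap (0.4 kcal/mol); these numbers are on the change of level alone, not on how true either level is.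

Here the gap moves by 0.2 kcal/mol, which is within the allowance of 0.8 kcal/mol; the order of the two holds, with the acetyl member the lower at B3LYP-D3(BJ)/def2-SVP as at B3LYP-D3(BJ)/def2-TZVP.

How often such an estimate holds was counted on some computed cases of the class; for further cases it may hold less often.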